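I start with the drawing: `FC(F)(F)/[CH:4]=[CH:2]/[CH:9]=[CH2:5].c1coc(C[CH:7]=[O:1])c1>>FC(F)(F)[C@H:4]1[CH:2]=[CH:9][CH2:5][O:1][C@H:7]1Cc1ccco1`. The trifluoromethyl group sits on C4, at one end of the diene. The other end, C5, is a bare methylene end. C7 is the aldehyde carbon, and O1 is its oxygen. A methylene link joins C7 to the furan ring. Two bonds must form, C4-C7 and C5-O1. That closes a six-membered ring of C4, C2, C9, C5, O1 and C7. C2-C9 rises to a double bond. C4-C2 drops to a single bond. C9-C5 drops to a single bond. C7-O1 drops to a single bond.

As drawn, from left to right, this step is a hetero-Diels-Alder reaction of a diene with a heterodienophile.

The forecaster reasoned that the substituents would work against an easy reaction. It thought the trifluoromethyl group would pull electron density out of the diene. It judged the aldehyde to be electron-poor too, so the frontier orbitals would be mismatched. It reasoned that no catalyst stood ready to activate the carbonyl. The forecaster argued that a carbonyl should be a poorer dienophile than an alkene because of its strong pi bond. The forecaster expected the exchange of a carbonyl pi bond and a diene pi bond for two sigma bonds to release energy. It expected a moderately downhill reaction, with less release than an all-carbon case because of the strong carbon-oxygen double bond.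

Now I fix my terms. The level is ωB97M-V/def2-TZVP//B3LYP-D3(BJ)/def2-SVP in the gas phase, the energies are given in electronic energy and a barrier is counted from the separated molecules, unless something else is named. I take the bare electronic energy first. The climb comes out as a barrier of 23.0 kcal/mol at ωB97M-V/def2-TZVP//B3LYP-D3(BJ)/def2-SVP in the gas phase, in electronic energy, above the separated molecules. The blind forecast of 29.0 kcal/mol for the barrier in electronic energy above the separated molecules at ωB97M-V/def2-TZVP//B3LYP-D3(BJ)/def2-SVP in the gas phase proved 6.0 kcal/mol too high.

I commit to that and go on through the kinds of energy. Zero-point energy comes next, with a barrier of 25.4 kcal/mol at ωB97M-V/def2-TZVP//B3LYP-D3(BJ)/def2-SVP in the gas phase, in electronic energy with zero-point energy, above the separated molecules. Enthalpy brings a barrier of 24.3 kcal/mol at ωB97M-V/def2-TZVP//B3LYP-D3(BJ)/def2-SVP in the gas phase, in enthalpy, above the separated molecules. Free energy enters with a barrier of 40.0 kcal/mol at ωB97M-V/def2-TZVP//B3LYP-D3(BJ)/def2-SVP in the gas phase, in free energy (harmonic, 1 atm), above the separated molecules. With the low modes treated after Grimme, I write down a barrier of 40.6 kcal/mol at ωB97M-V/def2-TZVP//B3LYP-D3(BJ)/def2-SVP in the gas phase, in free energy (low modes after Grimme, 1 atm), above the separated molecules.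

The standard state of a free energy for dissolved molecules is a fixed molar concentration of each species, where the other convention fixes a pressure. I switch to that molar state and note a barrier of 38.1 kcal/mol at ωB97M-V/def2-TZVP//B3LYP-D3(BJ)/def2-SVP in the gas phase, in free energy (harmonic, 1 M), above the separated molecules. The low-mode treatment there gives a barrier of 38.7 kcal/mol at ωB97M-V/def2-TZVP//B3LYP-D3(BJ)/def2-SVP in the gas phase, in free energy (low modes after Grimme, 1 M), above the separated molecules.

Now the starting point. The two partners can also sit in a complex, and I move the zero there. Next comes a barrier of 27.9 kcal/mol at ωB97M-V/def2-TZVP//B3LYP-D3(BJ)/def2-SVP in the gas phase, in electronic energy, above the complex of the two partners. In free energy, I get a barrier of 33.0 kcal/mol at ωB97M-V/def2-TZVP//B3LYP-D3(BJ)/def2-SVP in the gas phase, in free energy (harmonic, 1 M), above the complex of the two partners.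

How far apart do the two zeros lie? Counted from the complex of the two partners the barrier in electronic energy at B3LYP-D3(BJ)/def2-SVP in the gas phase is 6.6 kcal/mol higher than counted from the separated molecules. One caution: in a basis of this size each partner borrows the other's basis functions once the two are close, which lowers the complex and the transition state by a few kcal/mol against the separated molecules (basis-set superposition).

Where does the step lead? The path ends with a reaction energy of -19.4 kcal/mol at ωB97M-V/def2-TZVP//B3LYP-D3(BJ)/def2-SVP in the gas phase, in electronic energy, between the minima at the two ends of the path. Another level reports a reaction energy of -18.0 kcal/mol at B3LYP-D3(BJ)/def2-SVP in the gas phase, in electronic energy, between the minima at the two ends of the path. My final entry is a reaction energy of -27.8 kcal/mol at ωB97M-V/def2-TZVP//B3LYP-D3(BJ)/def2-SVP in the gas phase, in electronic energy, between the separate, relaxed molecules of the two sides. The blind forecast of -17.0 kcal/mol for the reaction energy in electronic energy between the separate, relaxed molecules of the two sides at ωB97M-V/def2-TZVP//B3LYP-D3(BJ)/def2-SVP in the gas phase proved 10.8 kcal/mol too high.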